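Student: How high is the barrier for closing `[H]/N=[NH+]\[CH-][C@H](O)CN` to the three-membered ring `NCC(O)C1NN1`, and what does the saddle point look like?

Tutor: Let us take it slowly, beginning with what a forecaster thought who saw only the drawn structures. The forecaster pictured a chain of three atoms folding onto itself. It reasoned that the carbon terminus and the terminal nitrogen should sit close to each other before any bond changes. The forecaster argued that the saturated substituent on the carbanion carbon offers no stabilisation of the negative charge, so that this carbon should be strongly nucleophilic, which is a mistake: in an azomethine imine such as this, the nucleophilic end is the terminal nitrogen. The forecaster likewise mistook the terminal nitrogen, bearing only hydrogen, for an open electrophilic partner, when the electrophilic end is in fact the carbon. From this it expected a low barrier, which it thought would be paid mainly for pyramidalising the carbon and bending the nitrogen-nitrogen unit. The forecaster expected the new bond at the saddle point to have a length between the separation in the reactant and the single bond of the product. It therefore expected a central transition state.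

Now to what anyone can read off the drawing, `[H]/[N:1]=[NH+:6]\[CH-:3][C@H](O)CN>>NCC(O)[CH:3]1[NH:1][NH:6]1`. In the reactant C3 carries a formal negative charge and N6 a formal positive one, and N6 is drawn with a double bond to N1. In the product the three atoms make a ring of three, and neither formal charge remains. C3-N1 forms, and that is the one new bond. N6-N1 drops to a single bond.

Before any bond order or charge we need a convention: the charges are IAO charges and the bond orders are of Wiberg's kind, in the IAO basis, at B3LYP-D3(BJ)/def2-SVP on the data set's geometries. For the new bond the calculation gives C3-N1 at 2.07 Å at the transition state and a bond order of 0.53 for C3-N1. On how far that is: C3-N1 has made 18% of its change in bond order. For the other two ring bonds the calculation gives a bond order of 1.34 for C3-N6 and a bond order of 1.05 for N6-N1. On the two atoms that join, the calculation finds C3 with a charge of 0.06 e and N1 with a charge of -0.49 e.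

Your question about the height needs a word on the energies: what follows is electronic energy at B3LYP-D3/TZVP in the gas phase wherever nothing else is named, with each barrier counted from the reactant as the data set optimised it on its own. The RGD1 data set reports no path followed from this saddle point at a DFT level; it assigned the saddle point to this reaction with a trained classifier; the energies, at B3LYP-D3/TZVP, are the set's own, and the bond orders and charges are ours, at B3LYP-D3(BJ)/def2-SVP on the set's geometries. For the closure the calculation gives a barrier of 41.9 kcal/mol in electronic energy at B3LYP-D3/TZVP in the gas phase (above the reactant as the data set optimised it on its own). Between the two sides it gives a -3.5 kcal/mol reaction energy in electronic energy at B3LYP-D3/TZVP in the gas phase (between the molecules of the two sides, each as the data set optimised it on its own). For the opening of the ring, the way back, the calculation gives a reverse barrier in electronic energy at B3LYP-D3/TZVP in the gas phase (above the product as the data set optimised it on its own) that comes to 45.3 kcal/mol.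

That leaves the verdicts, item by item. On the length of the new bond: the blind forecast of 2.05 Å for C3-N1 at the transition state was 0.02 Å too short, which counts as a hit. On the look of the transition state: the blind forecast that the transition state would be central does not hold: the saddle point is early. On the height: the blind forecast of 12.0 kcal/mol for the barrier in electronic energy at B3LYP-D3/TZVP in the gas phase (above the reactant as the data set optimised it on its own) was 29.9 kcal/mol too low.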